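Let us put the two reactants on the board side by side: `[CH2:5]=[CH:4][O:1][C@@H:8]([CH:3]=[CH2:2])OCC` and `[CH2:5]=[CH:4][O:1][C@@H:8]([CH:3]=[CH2:2])c1ccncc1`. In both, C8 carries O1, and O1 carries a vinyl arm made of C4 and C5. C8 also carries a second vinyl arm, made of C3 and C2. The third group on C8 is the one we vary: an ethoxy group in one member, a 4-pyridyl group in the other. In both reactions C5-C2 forms and O1-C8 breaks, and the reacting atoms make a ring of six atoms, here a boat. Around that ring, C4-O1 rises to a double bond, C8-C3 rises to a double bond, C5-C4 drops to a single bond and C3-C2 drops to a single bond. The varied group therefore sits directly on an atom that loses a bond.

What would we say from the structures alone? The forecaster reasoned that the breaking of O1-C8 would run ahead of the forming of C5-C2. It pictured C8 turning electron-poor as its bond to O1 stretches. A group able to feed electron density into C8 should then lower the barrier. The ethoxy oxygen was expected to do this with its lone pair. The 4-pyridyl group should also help through conjugation with the new double bond. The forecaster thought its ring nitrogen would withdraw density from C8. It concluded that the ethoxy member would have the lower barrier, and it guessed the size of the gap as well.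

Energies are given in electronic energy at ωB97M-V/def2-TZVP//B3LYP-D3(BJ)/def2-SVP in the gas phase, unless something else is named, and a barrier is counted from the reactant at its lowest located minimum. The ordering of the pair comes to this: the blind forecast that the ethoxy member would have the lower barrier holds: the barrier in electronic energy above the reactant at its lowest located minimum at ωB97M-V/def2-TZVP//B3LYP-D3(BJ)/def2-SVP in the gas phase for the 4-pyridyl member, 36.9 kcal/mol, is higher than that for the ethoxy member, 31.3 kcal/mol. On the size of the gap, the blind forecast of 3.0 kcal/mol for the gap by which the ethoxy member would lie below the other, both barriers taken in electronic energy above the reactant at its lowest located minimum at ωB97M-V/def2-TZVP//B3LYP-D3(BJ)/def2-SVP in the gas phase, came out 2.6 kcal/mol too small. In the calculation, the barrier in electronic energy above the reactant at its lowest located minimum at ωB97M-V/def2-TZVP//B3LYP-D3(BJ)/def2-SVP in the gas phase of the ethoxy member lies 5.6 kcal/mol below that of the 4-pyridyl member. The geometry level offers a second look at the pair: the barrier in electronic energy above the reactant at its lowest located minimum at B3LYP-D3(BJ)/def2-SVP in the gas phase for the 4-pyridyl member, 29.6 kcal/mol, is higher than that for the ethoxy member, 24.4 kcal/mol.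

Now we open the two transition states, and the charges are IAO charges and the bond orders are of Wiberg's kind, in the IAO basis, at B3LYP-D3(BJ)/def2-SVP. We begin with the bond on the carbon that bears the varied group. The share of its change in bond order that O1-C8 has made at the transition state of the 4-pyridyl member, 60%, is smaller than that at the transition state of the ethoxy member, 69%. Then we ask about the forming bond and its carbon C2: the two members are about the same in the share of its change in bond order that C5-C2 has made and the charge on C2, all at the transition state. Within each member we can set the two bonds against each other: O1-C8 is further along than C5-C2 at the transition state of the ethoxy member, and at the transition state of the 4-pyridyl member, O1-C8 is further along than C5-C2.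

Where does each saddle point sit along its path? The transition state is central in both members. And where does each step end? The products are `CCO/C=C\CCC=O` and `O=CCC/C=C\c1ccncc1`, and the reaction energy in electronic energy between the separate, relaxed molecules of the two sides at ωB97M-V/def2-TZVP//B3LYP-D3(BJ)/def2-SVP in the gas phase for the 4-pyridyl member, -18.0 kcal/mol, and that for the ethoxy member, -17.3 kcal/mol, are about the same.

Let us finish with the charges on the reacting atoms. At C8, the charge on C8 at the transition state of the ethoxy member, 0.21 e, is more positive than that at the transition state of the 4-pyridyl member, 0.01 e. At C5, the charge on C5 at the transition state of the 4-pyridyl member, -0.33 e, is more positive than that at the transition state of the ethoxy member, -0.37 e. At O1, the charge on O1 at the transition state of the 4-pyridyl member, -0.44 e, is more positive than that at the transition state of the ethoxy member, -0.49 e. Does the charge on O1 at the transition state go along with the barrier here?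

In this pair the lower barrier in electronic energy above the reactant at its lowest located minimum at ωB97M-V/def2-TZVP//B3LYP-D3(BJ)/def2-SVP in the gas phase goes with the more negative charge on O1 at the transition state.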